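`Cc1ccc([C:1]#[N+:6][CH-:3][CH:2]=[C:5](C)[CH3:10])cc1>>Cc1ccc(/[CH:1]=[N:6]/[CH:3]=[CH:2]\[C:5](C)=[CH2:10])cc1`

`C[C:5]([CH3:10])=[CH:2][CH-:3][N+:6]#[C:1]C#N>>C[C:5](=[CH2:10])/[CH:2]=[CH:3]\[N:6]=[CH:1]\C#N`

The pair shown is made of two reactions of a single class: each time, from left to right as drawn, a [1,6] shift of hydrogen from a methyl group, cis to the dipole on the far carbon of the vinyl group, to the nitrile carbon of a C-vinyl nitrile ylide, giving a 2-azatriene.

The single change between the two structures is the group on C1: a 4-methylphenyl ring in the 4-methylphenyl member, a cyano group in the cyano member. On the left-hand side of each reaction stands the nitrile ylide, with a triple bond from C1 to N6, a positive formal charge on N6 and a negative one on C3. C3 carries the vinyl unit of C2 and C5, and C5 bears two methyl groups, one of which is C10 with its hydrogen H10. On the right-hand side stands the uncharged product, with a double bond from C1 to N6. H10-C1 is a new bond and H10-C10 is lost. C10-C5 rises to a double bond, C2-C3 rises to a double bond, and C5-C2 drops to a single bond. The changed group stands on C1 on both sides of each reaction, directly on an atom whose bonds change; C1 holds the former H10 only on the right-hand side. In the 4-methylphenyl member the ring's methyl group lies further off, para to the ring carbon bonded to C1. In the cyano member the group's carbon is the atom bonded to C1.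

Right-hand side less left-hand side, taken between the reactant and the product, each at its lowest located minimum: that is either member's reaction energy; gas phase and electronic energy are common to the four reaction energies; the same structures, those optimised at B3LYP-D3(BJ)/def2-SVP, are used at both levels; lower means further towards the negative; at 1.0 kcal/mol or less apart, two reaction energies are too close to call.

Taken at B3LYP-D3(BJ)/def2-SVP, the reaction energy is -24.8 kcal/mol in the 4-methylphenyl member's case and -21.4 kcal/mol in the cyano member's: a difference of 3.4 kcal/mol, and the 4-methylphenyl member lies lower.

The 4-methylphenyl member's reaction energy at B3LYP-D3(BJ)/def2-TZVP amounts to -25.1 kcal/mol, the cyano member's to -22.2 kcal/mol: a difference of 2.9 kcal/mol, and the 4-methylphenyl member lies lower.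

Run the cyano member's reaction forwards and the 4-methylphenyl member's backwards, on paper: the energy of that exchange is the cyano member's reaction energy less the 4-methylphenyl member's.

On going from B3LYP-D3(BJ)/def2-SVP to B3LYP-D3(BJ)/def2-TZVP the reaction energy of the 4-methylphenyl member shifts by -0.3 kcal/mol, the one of the cyano member by -0.8 kcal/mol: the difference goes from +3.4 kcal/mol to +2.9 kcal/mol, a change of 0.5 kcal/mol.

In this class, where 123 pairs of 113 reactions are counted, this change of level shifts a reaction energy by 0.7 kcal/mol and the difference within a pair by 0.4 kcal/mol, median sizes; in eight pairs out of ten the difference changes by at most 0.7 kcal/mol; a lower member can be named at B3LYP-D3(BJ)/def2-SVP in 88 pairs: at B3LYP-D3(BJ)/def2-TZVP the same member is lower in 77, the other in none, and the call is too close in 11; this pair is one of the pairs counted for the class.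

For one more pair from the class, the difference at B3LYP-D3(BJ)/def2-SVP serves as the estimate at B3LYP-D3(BJ)/def2-TZVP, to within 0.7 kcal/mol eight times out of ten; the ranking is kept in 77 of 88 ranked pairs; one reaction energy alone shifts by 0.7 kcal/mol in the median, more than the 0.4 kcal/mol of a difference but short of double; the accuracy of either level is not what these counts test.

In this pair the difference changes by 0.5 kcal/mol, within the rule's 0.7 kcal/mol; the 4-methylphenyl member stays the lower member, at B3LYP-D3(BJ)/def2-SVP and at B3LYP-D3(BJ)/def2-TZVP.

How often such an estimate holds was counted on some computed cases of the class; for further cases it may hold less often.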